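`C[N:8]1[C:3](=[O:6])[C:9](=O)[C:1](Cl)=[C:2]1c1cc(F)cc(F)c1>>C/[N:8]=[C:2](\c1cc(F)cc(F)c1)[C:1](Cl)=[C:9]=O.[C-:3]#[O+:6]`

`C[N:8]1[C:3](=[O:6])[C:9](=O)[C:1](Cl)=[C:2]1c1c(F)c(F)c(F)c(F)c1F>>C/[N:8]=[C:2](\c1c(F)c(F)c(F)c(F)c1F)[C:1](Cl)=[C:9]=O.[C-:3]#[O+:6]`

Taken from left to right as drawn, the one reaction is a loss of carbon monoxide from a pyrrole-2,3-dione to an imidoylketene and so is the other.

The 3,5-difluorophenyl member and the pentafluorophenyl member start from the same five-membered ring, with a methyl group on the nitrogen, two neighbouring carbonyl groups and a chlorine on the ring's carbon-carbon double bond. Going round the ring, the atoms are N8, C3, C9, C1 and C2; O6 is the oxygen on C3, and the chlorine stands on C1. The left-hand side of each reaction is this one molecule. The right-hand side is two molecules: an open-chain imidoylketene and carbon monoxide.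

Two bonds are gone on the right, N8-C3 and C3-C9, so the ring is open and C3 with O6 is a molecule of its own. No new bond joins two atoms that were unconnected on the left. N8-C2 rises to a double bond. C9-C1 rises to a double bond as well, which makes C9 the ketene carbon. C1-C2 drops to a single bond, and C3-O6 rises to a triple bond.

The one group that is changed is the aryl ring on C2: the pentafluorophenyl ring carries fluorine at all five free positions, the 3,5-difluorophenyl ring at two of them. On the left-hand side this group sits on C2, next to N8, an end of the broken N8-C3 bond. On the right-hand side it is still on C2, an atom whose own bonds to N8 and C1 have changed.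

At neither level is a structure relaxed again: reactants and products stand as optimised at B3LYP-D3(BJ)/def2-SVP; lower means further towards the negative; at 1.0 kcal/mol or less apart, two reaction energies are too close to call; a reaction energy is, for both members, the difference between the separate, relaxed molecules of the two sides, left-hand side subtracted from right-hand side; only the level changes; the reaction energies stay electronic and in the gas phase.

At M06-2X/def2-TZVP the reaction energy of the 3,5-difluorophenyl member is 36.0 kcal/mol and that of the pentafluorophenyl member 33.8 kcal/mol; the difference comes to 2.2 kcal/mol, and the lower value belongs to the pentafluorophenyl member.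

The 3,5-difluorophenyl member's reaction energy at ωB97M-V/def2-TZVP amounts to 35.3 kcal/mol, the pentafluorophenyl member's to 33.5 kcal/mol: a difference of 1.8 kcal/mol, and the pentafluorophenyl member lies lower.

The difference, the pentafluorophenyl member's reaction energy less the 3,5-difluorophenyl member's, is what a formal exchange would cost or give: the pentafluorophenyl member's reaction forwards together with the 3,5-difluorophenyl member's backwards.

As the level changes, the 3,5-difluorophenyl member's reaction energy shifts by -0.7 kcal/mol, the pentafluorophenyl member's by -0.3 kcal/mol; that takes the difference from -2.2 kcal/mol to -1.8 kcal/mol: a change of 0.4 kcal/mol.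

Within the class (202 counted pairs from 139 reactions), the median sizes are 0.3 kcal/mol for the shift of a reaction energy and 0.3 kcal/mol for the change of a difference; in eight pairs out of ten the change stays at 0.7 kcal/mol or less; ranking is possible at M06-2X/def2-TZVP for 144 pairs: at ωB97M-V/def2-TZVP the ranking comes out the same in 136, opposite in none, too close to call in 8; this pair is part of that count.

Looking ahead to the next pair of this class, the difference at ωB97M-V/def2-TZVP can be put equal to the one at M06-2X/def2-TZVP, a rule that is off by 0.7 kcal/mol or less eight times out of ten; in 136 of the 144 ranked pairs the lower member stays the same; here the difference is no steadier than a single reaction energy, whose median shift is 0.3 kcal/mol against 0.3 kcal/mol; the 0.7 kcal/mol reflects how the differences scatter, not how accurate either level is.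

For this pair the rule is off by 0.4 kcal/mol, a miss within the 0.7 kcal/mol that covers eight pairs in ten; the ranking is the same both times: the pentafluorophenyl member lies lower at M06-2X/def2-TZVP and at ωB97M-V/def2-TZVP.

How often such an estimate holds was counted on some computed cases of the class; for further cases it may hold less often.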